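`CCC[C:4]#[N+:1][S-:6].C[C:5](C)=[CH2:3]>>CCC[C:4]1=[N:1][S:6][C:5](C)(C)[CH2:3]1`

`CCC[C:4]#[N+:1][S-:6].C[C:5](CC#N)=[CH2:3]>>CCC[C:4]1=[N:1][S:6][C@@:5](C)(CC#N)[CH2:3]1`

Taken from left to right as drawn, the one reaction is a 1,3-dipolar cycloaddition of a nitrile sulfide to an alkene and so is the other.

One swap separates the two: a methyl group on C5 in the methyl member is a cyanomethyl group in the cyanomethyl member. Left-hand side of the methyl member: the nitrile sulfide, with a propyl chain on C4, a triple bond C4-N1, and S6 on N1, where N1 carries the formal plus charge and S6 the formal minus. Beside it stands the alkene, a terminal methylene C3 double-bonded to C5, with two methyl groups on C5. Left-hand side of the cyanomethyl member: that same nitrile sulfide, and an alkene with one methyl group and one cyanomethyl group on C5. Right-hand side, each member: a single molecule, a five-membered ring of C4, N1, S6, C5 and C3, with no formal charges. New in both members: C4-C3 forms and S6-C5 forms. No bond is lost outright. C4-N1 drops to a double bond, and C3-C5 drops to a single bond. Note the position: the changed group stands directly on C5, an atom whose bonds change, on both sides. Its methylene carbon is bonded to C5, and its cyano carbon is two bonds from C5. In the cyanomethyl member's ring, C5 is drawn as a stereocentre.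

Which member has the lower, that is the more negative, reaction energy is said only for differences above 1.0 kcal/mol; the four numbers rest on the structures optimised at B3LYP-D3(BJ)/def2-SVP; one definition serves both members: right-hand side less left-hand side, taken between the separate, relaxed molecules of the two sides; the reaction energies compared are electronic ones, for the gas phase.

At B3LYP-D3(BJ)/def2-SVP the methyl member shows a reaction energy of -42.9 kcal/mol, the cyanomethyl member one of -44.5 kcal/mol: the cyanomethyl member is lower in reaction energy by 1.6 kcal/mol.

The methyl member's reaction energy at ωB97M-V/def2-TZVP amounts to -49.1 kcal/mol, the cyanomethyl member's to -50.7 kcal/mol; the two differ by 1.6 kcal/mol, with the cyanomethyl member the lower.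

Run the cyanomethyl member's reaction forwards and the methyl member's backwards, on paper: the energy of that exchange is the cyanomethyl member's reaction energy less the methyl member's.

The methyl member's reaction energy shifts by -6.2 kcal/mol between B3LYP-D3(BJ)/def2-SVP and ωB97M-V/def2-TZVP; the cyanomethyl member's shifts by -6.2 kcal/mol; the difference is -1.6 kcal/mol both times: unchanged to the tenth.

For 1,131 pairs from 621 reactions of the class, 0.5 kcal/mol is the median size of a difference's change, 7.4 kcal/mol that of a reaction energy's shift; in eight pairs out of ten the change is 1.1 kcal/mol or less; for the 879 pairs that can be ranked at B3LYP-D3(BJ)/def2-SVP, the ranking at ωB97M-V/def2-TZVP is the same in 798, reversed in none and too close to call in 81; that count includes this pair.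

For a pair of the class that was not counted, take the difference at ωB97M-V/def2-TZVP to be its value at B3LYP-D3(BJ)/def2-SVP: within 1.1 kcal/mol of that value eight times out of ten; the ranking is kept in 798 of 879 ranked pairs; for a single reaction energy the median shift is 7.4 kcal/mol, two times the difference's 0.5 kcal/mol or more; the counts compare one setting with the other and give no verdict on either level.

In this pair the difference is the same to the tenth at both settings, within the rule's 1.1 kcal/mol; at B3LYP-D3(BJ)/def2-SVP as at ωB97M-V/def2-TZVP, the lower reaction energy belongs to the cyanomethyl member.

How often such an estimate holds was counted on some computed cases of the class; for further cases it may hold less often.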